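`c1ccc(O[C:7]2=[CH:3][CH2:9]O[CH2:6]2)cc1>>c1ccc(O[c:7]2[cH:3][cH:9]o[cH:6]2)cc1.[H][H]`

`c1cncc([C:7]2=[CH:3][CH2:9]O[CH2:6]2)c1>>c1cncc(-[c:7]2[cH:3][cH:9]o[cH:6]2)c1.[H][H]`

One class holds both reactions shown: taken from left to right as drawn, either one is a loss of dihydrogen from a five-membered ring (a 1,4-elimination across the ring).

The phenoxy member and the 3-pyridyl member share the same five-membered ring: one oxygen and the four carbons C3, C6, C7 and C9, with the oxygen between C6 and C9. On the left-hand side of each reaction stands one molecule, a partly saturated ring with a C7-C3 double bond, and C6 and C9 each carry two hydrogens. On the right-hand side stand two molecules: a substituted furan and dihydrogen. The right-hand side has the new H6-H9 bond, and H6-C6 and C9-H9 are gone. In the ring, C6-C7 and C3-C9 each rise to a double bond, and C7-C3 drops to a single bond.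

The one group that changes from member to member is the group on C7, and it stands on that atom on both sides. In the phenoxy member, C7 carries an oxygen that bears a benzene ring. In the 3-pyridyl member, C7 is bonded directly to a pyridine ring carbon, with one carbon between that atom and the ring nitrogen. C7 is itself an atom whose ring bonds change. It stands next to C6, which holds H6 on the left-hand side, and next to C3; C9, which holds H9, lies one atom beyond C3.

Reaction energies are ranked with their signs, the more negative being the lower, and not ranked at 1.0 kcal/mol or less apart; either member's reaction energy is a difference between the separate, relaxed molecules of the two sides: right-hand side less left-hand side; what is compared throughout is the electronic reaction energy at B3LYP-D3(BJ)/def2-SVP; in the solvent model no structure is relaxed again: reactants and products stand as optimised in the gas phase.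

In the gas phase the phenoxy member shows a reaction energy of 16.0 kcal/mol, the 3-pyridyl member one of 13.5 kcal/mol, so that the 3-pyridyl member lies 2.5 kcal/mol lower.

Taken in a conductor-like polarizable continuum model of acetonitrile, the reaction energy is 16.1 kcal/mol in the phenoxy member's case and 13.9 kcal/mol in the 3-pyridyl member's: a difference of 2.2 kcal/mol, and the 3-pyridyl member lies lower.

The 3-pyridyl member's reaction energy less the phenoxy member's equals the energy of an exchange on paper, in which the 3-pyridyl member's reaction runs forwards and the phenoxy member's backwards.

As the medium changes, the phenoxy member's reaction energy shifts by +0.1 kcal/mol, the 3-pyridyl member's by +0.4 kcal/mol; the difference reads -2.5 kcal/mol in the gas phase and -2.2 kcal/mol in the conductor-like model of acetonitrile and so changes by 0.3 kcal/mol.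

For this class the count runs over 247 pairs, which draw on 215 reactions: 0.2 kcal/mol is the median size of a difference's change, 1.1 kcal/mol that of a reaction energy's shift; in eight pairs out of ten the change is 0.4 kcal/mol or less; a lower member can be named in the gas phase in 97 pairs: in the conductor-like model of acetonitrile the same member is lower in 90, the other in none, and the call is too close in 7; this pair is one of the pairs counted for the class.

If a further pair from the class is to be judged, take the difference in the conductor-like model of acetonitrile to be its value in the gas phase: within 0.4 kcal/mol of that value eight times out of ten; the lower member stays the lower in 90 of 97 pairs that can be ranked; for a single reaction energy the median shift is 1.1 kcal/mol: at least twice a difference's 0.2 kcal/mol; the accuracy of the continuum model is not what these counts test.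

This pair's own difference changes by 0.3 kcal/mol between the two settings, within the rule's 0.4 kcal/mol; and the 3-pyridyl member keeps the lower reaction energy from the gas phase to the conductor-like model of acetonitrile.

How often such an estimate holds was counted on some computed cases of the class; for further cases it may hold less often.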